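Which bonds have to change, and between which atoms, in this reaction: `[CH2:4]=[N+:5]=[N-:7].C/[CH:9]=[CH:8]/Sc1ccccc1>>C[C@H:9]1[CH2:4][N:5]=[N:7][C@@H:8]1Sc1ccccc1`?

The step drawn here, read from left to right, is a 1,3-dipolar cycloaddition of a diazo compound to an alkene.

The bonds to be made are C4-C9 and N7-C8, two in all. Two drawn double bonds give way in exchange: C4-N5 drops to a single bond, and C9-C8 drops to a single bond. N5-N7 is drawn as a double bond on both sides of the arrow.

Now the two molecules. The one on the left is diazomethane, a chain of three heavy atoms: C4 carries two hydrogens and is double-bonded to N5, and N5 is double-bonded to the terminal N7. As drawn, N5 bears a formal positive charge and N7 a formal negative charge, and the molecule as a whole is neutral. The partner is an open-chain alkene with one hydrogen on each of its two alkene carbons, C8 and C9. C9 also carries a methyl group; C8 carries a sulfur atom, and that sulfur carries a phenyl ring. The methyl group and the sulfur stand on opposite sides of the C9-C8 double bond as drawn.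

The drawing also says which end meets which carbon: the methylene carbon C4 meets the methyl-bearing C9, and the terminal nitrogen N7 meets the sulfur-bearing C8. At the saddle point, the reacting atoms C4, N5, N7, C8 and C9 form a ring of five atoms.

What is new in the product is a five-membered ring of three carbons and two nitrogens, with the formal charges gone; C9 bears its methyl group, C8 its sulfur, and each is now drawn as a stereocentre.

Both barriers count from the separated molecules, at B3LYP-D3(BJ)/def2-SVP in the gas phase, with geometries and harmonic frequencies of that level; in this class two molecules meet at the saddle point.

Vibrations keep half a quantum each even at absolute zero: the zero-point energy; its change on the way to the saddle point goes into the barrier.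

This reaction's barrier: 14.3 kcal/mol in electronic energy, 16.2 kcal/mol with zero-point energy; the correction is +1.9 kcal/mol.

In the 641 reactions counted for this class the median correction is +1.6 kcal/mol, four in five from +1.2 kcal/mol to +2.0 kcal/mol.

Among these reactions a correction of +1.6 kcal/mol brought the electronic barrier to the one with zero-point energy, within a margin of 0.4 kcal/mol, in at least four cases in five.

14.3 kcal/mol plus 1.6 kcal/mol makes 15.9 kcal/mol; computed: 16.2 kcal/mol; the gap, 0.3 kcal/mol, lies inside the margin.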